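`C[CH:7]=[N+:8]=[N-:4].C[C:1]#[C:2]C=O`

Five reacting atoms make up the ring in which the bonds change: C7, N8 and N4 come from the one molecule, C1 and C2 from the other. The reaction as drawn is `C[CH:7]=[N+:8]=[N-:4].C[C:1]#[C:2]C=O>>C[C@@H:7]1[N:8]=[N:4][C:1](C)=[C:2]1C=O`. As drawn, from left to right, this step is a 1,3-dipolar cycloaddition of a diazo compound to an alkyne.

On the left, C7 carries a methyl group and one hydrogen and is joined to N8, and N8 is joined to the end nitrogen N4. In the other molecule, C1 carries a methyl group, C2 carries the aldehyde group, and a triple bond joins the two. On the right, the ring reads C7, N8, N4, C1, C2 and back to C7. Two new bonds form, C7-C2 and N4-C1, and they close that ring. C7-N8 drops to a single bond, and C2-C1 is drawn as a double bond in the ring, with the aldehyde group still on C2 and the methyl group still on C1. N8-N4 is drawn double on both sides, and the formal charges on N8 and N4 are gone on the right.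

For planning a reaction I want four things from a calculation on this pair: where on the path the transition state sits, how far the new bonds have come there, how high the climb is, and how much energy the step gives out.

What follows is electronic energy at B3LYP-D3(BJ)/def2-SVP in the gas phase, with each barrier counted from the complex of the two partners, wherever nothing else is named. The bond orders are of Wiberg's kind, in the IAO basis.

Look at the two atom pairs, C7-C2 and N4-C1: 26% into the stretch of the path in which the bonds change, the electronic energy at B3LYP-D3(BJ)/def2-SVP in the gas phase stands at 12.3 kcal/mol above the complex of the two partners; C7-C2 is 2.31 Å long (bond order 0.22), N4-C1 is 2.48 Å long (0.16).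

Where does the transition state lie? The transition state lies at 31% of the stretch of the path in which the bonds change.

How far have the two forming bonds come at that point? The two forming bonds have made 24% of their change in bond order at the transition state, on average: by that measure (under 40% early, over 60% late) it is early; where it lies on the way, in per cent of the stretch, is another measure.

And how high is that transition state? The calculation finds a barrier that comes to 12.7 kcal/mol above the complex of the two partners, in electronic energy at B3LYP-D3(BJ)/def2-SVP in the gas phase, and beside it stands a barrier that comes to 13.9 kcal/mol above the complex of the two partners, in electronic energy at ωB97M-V/def2-TZVP//B3LYP-D3(BJ)/def2-SVP in the gas phase.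

The path has a single stage.

Now C7-C2 and N4-C1 once more: 76% into the stretch of the path in which the bonds change, the electronic energy at B3LYP-D3(BJ)/def2-SVP in the gas phase stands at 19.6 kcal/mol below the complex of the two partners; C7-C2 is 1.65 Å long (bond order 0.89), N4-C1 is 1.92 Å long (0.73).

The path goes on beyond the point at 76% of that stretch: the energy there is still 32.9 kcal/mol above the minimum at the product end of the path. The calculation gives a reaction energy that comes to -52.5 kcal/mol between the minima at the two ends of the path, in electronic energy at B3LYP-D3(BJ)/def2-SVP in the gas phase.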